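Groups on the reacting atoms, straight off the drawing: `C[c:7]1[n:6][n:8][n:3](-c2ccc(-c3ccc(F)cc3)cc2)[n:9]1>>C[C:7]#[N+:9][N-:3]c1ccc(-c2ccc(F)cc2)cc1.[N:6]#[N:8]`. The step drawn here, read from left to right, is a loss of dinitrogen from a 2,5-disubstituted tetrazole to a nitrile imine. The reactant is a ring of five atoms, one carbon and four nitrogens, running C7, N6, N8, N3, N9 and back to C7. C7 carries a methyl group. N3 carries the aryl group, a biphenyl: the benzene ring on N3 holds a second benzene ring para to N3, and that second ring holds a fluorine para to the link between the two rings. N6, N8 and N9 carry no substituent. The two substituted ring atoms are therefore C7 and N3, with N9 alone between them on one side and the N6 and N8 pair between them on the other.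

Two bonds break, C7-N6 and N3-N8, and both are ring bonds. Those two cuts open the ring and separate the N6 and N8 pair from the chain of C7, N9 and N3. No bond forms between atoms that were apart in the reactant. N6 and N8 leave as dinitrogen, `[N:6]#[N:8]`, with N8-N6 drawn as a triple bond. The other fragment is the open chain `C[C:7]#[N+:9][N-:3]c1ccc(-c2ccc(F)cc2)cc1`. In it, C7 bears the methyl group and a triple bond to N9, N9 bears a formal positive charge and stays bonded to N3, and N3 bears a formal negative charge and the aryl group. The methyl group and the biphenyl are drawn the same on both sides of the arrow.

Barriers from the reactant at its lowest located minimum, in electronic energy, in the gas phase, on geometries optimised at B3LYP-D3(BJ)/def2-SVP. +1.4 kcal/mol: by so much this step's barrier moves from M06-2X/def2-TZVP, 45.4 kcal/mol, to ωB97M-V/def2-TZVP, 46.8 kcal/mol. Its class, 125 steps computed alike, has a median of +1.2 kcal/mol for that change, with eight of ten from +0.7 kcal/mol to +1.9 kcal/mol: this step lies inside that span. The barrier at M06-2X/def2-TZVP with the class's median added came within 0.7 kcal/mol of the barrier at ωB97M-V/def2-TZVP in eight of ten or more of these steps: allow for as much on a next step of the class. On this step itself 45.4 kcal/mol with the median added gives 46.6 kcal/mol, 0.2 kcal/mol from the 46.8 kcal/mol at ωB97M-V/def2-TZVP: within that allowance.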